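How high is the barrier when this amide turns about its central bond? Take the drawing first. `Fc1[c:3]([cH:1]cc(c1)N1C(c2c(cc(C)cc2)C1=O)=O)[NH:5][C:6](=[O:7])[c:8]1[n:2]coc1C` An oxazole ring carries a methyl group, and its ring carbon C8, which sits beside the ring nitrogen N2, bears the carbonyl carbon C6 with its oxygen O7. N5 holds the hydrogen H5 and joins C6 to a benzene ring at C3. That ring has a fluorine on one side of C3, the ring carbon C1 on the other, and an imide nitrogen opposite C3. The moving part is C6-N5. What happens here is a turn around the carbon-nitrogen bond in an N-aryl amide. You will read a blind forecast first and the calculation after it. The energies and geometries stem from OrbMol v2, a neural network potential.

The forecaster, shown only the drawing and the motion, read the start as the usual trans secondary amide, with the aryl ring on the side of the carbonyl oxygen, H5 pointing away from it, and the whole unit able to lie flat with H5 in weak contact with both N2 and the ortho fluorine. Turning about C6-N5, the forecaster reasoned, broke the donation of the nitrogen lone pair into the carbonyl and carried H5 away from both acceptors, so the saddle lost those contacts as well, but the forecaster was mistaken about the fluorine: its ring turns together with H5, and this turn by itself parts H5 only from N2. An anilide seemed likely to have a modest barrier, since the aryl ring competed for the lone pair, and this electron-poor ring, with its fluorine and para imide, pulled further that way. Against that stood the electron-poor oxazole acyl group, which sharpened the demand of the carbonyl, and the hydrogen bonds that the forecaster took to be lost added to the cost. At the end, the forecaster pictured H5 beside O7 and the aryl ring pushed toward the oxazole and forced out of plane, with both contacts gone and new crowding, which placed this cis form well above the start. At the saddle, N5 was pictured as pyramidal and the axis as stretched, its partial double-bond character gone.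

What stands behind the calculation? The potential approximates ωB97M-V/def2-TZVPD. Now follow the atoms along the path. The side of O7 is held by C3 in the first minimum and by H5 in the second minimum. The torsion angle O7-C6-N5-C3 goes from about 5° in the first minimum to -65° at the transition state and to about -165° in the second minimum. Barriers count from the starting minimum, in gas-phase electronic energy, except where stated. What is the barrier, then? The path makes a climb of 16.7 kcal/mol in electronic energy to the saddle point. One starting conformer stands behind the barrier. For the barrier in electronic energy the guess stood at 17.0 kcal/mol, 0.3 kcal/mol too high. The thermal treatment gives 16.3 kcal/mol as the free energy of activation at 298 K (Grimme's treatment of low modes). Just one of the two paths over the top was followed.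

Where does the path end? The step ends 4.4 kcal/mol above its start in electronic energy. For the end minus the start in electronic energy the forecast was 6.5 kcal/mol, 2.1 kcal/mol too high. In free energy at 298 K the end lies at 4.6 kcal/mol against the start. A barrier of 12.3 kcal/mol in electronic energy for the way back completes the energy profile.

What about the contact at H5? The distance H5···N2 is 2.3 Å in the first minimum, 3.5 Å at the saddle and 3.9 Å in the second minimum. And the neighbouring bond? C3-N5 turns as well on the way. The tilt about C3-N5, counted from flat, reads about 30° in the transition state, against about 60° in the first minimum and about 40° in the second minimum. The guess of a flat start did not hold for the conformer computed, where the aryl ring is more tilted than at the end. What does N5 do? The total of the bond angles around N5 moves from 360° through about 345° at the saddle point to 360°. And the axis itself? C6-N5 passes from 1.36 Å in the first minimum to 1.44 Å at the saddle and to 1.37 Å in the second minimum. The forecast of 1.43 Å for the axis at the saddle point was 0.01 Å too short.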